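You have one starting structure in front of you, `C=C(OC)OCC(=C)c1ccccn1`, and two rival paths leading out of it, the chair path and the boat path. Here is the reaction with its reacting atoms labelled, and it is drawn alike for both: `CO[C:4](=[CH2:8])[O:9][CH2:3][C:7](c1ccccn1)=[CH2:6]>>CO[C:4]([CH2:8][CH2:6][C:7](c1ccccn1)=[CH2:3])=[O:9]`. Does the name change anything in the drawing? It does not: the labels, the bond that forms and the bond that breaks are the same on both paths. The fork lies in the shape of the transition state, and you will come to that once you know which atoms take part.

So count the atoms with me. Start at the methylene end, C8. It is double-bonded to C4, and C4 carries a methoxy group and O9. O9 is joined to C3, a methylene carbon, and C3 is joined to C7. C7 carries a pyridine ring and is double-bonded to the other methylene end, C6. That gives you six atoms in a row: C8, C4, O9, C3, C7, C6, with a double bond at each end of the row.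

What has to change? The two ends of the row meet, and C8-C6 forms. In the middle of the row, O9-C3 breaks. The double bonds shift as well: C4-O9 rises to a double bond, C3-C7 rises to a double bond, C8-C4 drops to a single bond and C7-C6 drops to a single bond. Now look at what you hold at the end of either path: `[CH2:3]=[C:7]([CH2:6][CH2:8][C:4](=[O:9])OC)c1ccccn1`. C4 bears the methoxy group and O9 as a carbonyl oxygen, which makes an ester group. C8 and C6 link C4 to C7. C7 still carries the pyridine ring, and C3 is its new methylene end.

Join the two ends of the row in your mind, and the reacting atoms form a ring of six atoms. On the chair path, these six atoms lie at the saddle point roughly as in the chair form of cyclohexane. On the boat path, they lie roughly as in the boat form of cyclohexane.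

You need a measure for the bonds, and here bond orders are Wiberg bond orders in the IAO basis, at B3LYP-D3(BJ)/def2-SVP. That leaves three questions. How far has each path come at its saddle point? How high is each barrier? And what energy separates the reactant from the product on each path?

Take the two saddle points side by side, watching C8-C6 and O9-C3 on each, and you find that the two paths are about the same in the mean share of their change in bond order that the two forming and breaking bonds have made, the share of its change in bond order that C8-C6 has made, the share of its change in bond order that O9-C3 has made and the synchronicity, all at the transition state. Where do these saddle points stand on their paths? In the optimised structures, the transition state is early in both paths. Keep the two names in mind: chair and boat are the shapes of these two saddle points.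

Now for the energies, with one convention to hold on to: energies are given in electronic energy at ωB97M-V/def2-TZVP//B3LYP-D3(BJ)/def2-SVP in the gas phase and a barrier is counted from the reactant at its lowest located minimum, unless something else is named. How high are the two barriers? In the calculation, from the chair path to the boat path the barrier in electronic energy above the reactant at its lowest located minimum at ωB97M-V/def2-TZVP//B3LYP-D3(BJ)/def2-SVP in the gas phase goes up by 2.3 kcal/mol, from 22.2 kcal/mol to 24.5 kcal/mol. What does that mean for the fork? Here is the verdict: the chair path is favoured over the boat path, of the paths computed.

Next, turn to the other end of each path, the product. The reaction energy in electronic energy between the reactant and the product, each at its lowest located minimum at ωB97M-V/def2-TZVP//B3LYP-D3(BJ)/def2-SVP in the gas phase on the chair path, -37.7 kcal/mol, and that on the boat path, -37.3 kcal/mol, are about the same. Finally, take the barriers again, this time with the energies from the geometry optimisation, and set them beside the gap you have already seen. The barrier in electronic energy above the reactant at its lowest located minimum at B3LYP-D3(BJ)/def2-SVP in the gas phase on the chair path, 18.8 kcal/mol, and that on the boat path, 19.0 kcal/mol, are about the same.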